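`CC(=O)[CH:7]=[N+:1]=[N-:8].CC(C)[C:3]#[C:2]C`

Start with the ring. At the saddle point the reacting atoms form a ring of five, C7, N1, N8, C3 and C2, in `CC(=O)[CH:7]=[N+:1]=[N-:8].CC(C)[C:3]#[C:2]C>>CC(=O)[C@@H:7]1[N:1]=[N:8][C:3](C(C)C)=[C:2]1C`. The step drawn here, read from left to right, is a 1,3-dipolar cycloaddition of a diazo compound to an alkyne.

Read the partners off the drawing. In `CC(=O)[CH:7]=[N+:1]=[N-:8]`, C7 carries a hydrogen and the carbonyl group, and N1 is bonded to both C7 and N8. In `C[C:2]#[C:3]C(C)C`, C3 carries the isopropyl group and C2 carries the methyl group. Two bonds form, C7-C2 and N8-C3. C7-N1 drops to a single bond. C2-C3 is drawn triple on the left and double on the right. The transition state is s-trans: the carbonyl group on C7 has its oxygen on the side of its bond to C7 away from the double bond C7-N1.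

The saddle point and the minima on both sides were optimised at B3LYP-D3(BJ)/def2-SVP, and every other level here is a single point on those geometries. The level is B3LYP-D3(BJ)/def2-SVP in the gas phase, the energies are given in electronic energy and a barrier is counted from the separated molecules, unless something else is named. Open for these notes: how high is the barrier at each level, and what does each change of level do to it? And how large is the reaction energy at each?

Shifts go ahead of the barriers. Two of the single points differ from the geometry's level in the basis set alone. For the first of these, in electronic energy in the gas phase, the change from B3LYP-D3(BJ)/def2-SVP to B3LYP-D3(BJ)/6-31G(d)//B3LYP-D3(BJ)/def2-SVP lowers the barrier, counted from the separated molecules, by 1.7 kcal/mol. For the second, in electronic energy in the gas phase, the change from B3LYP-D3(BJ)/def2-SVP to B3LYP-D3(BJ)/def2-TZVP//B3LYP-D3(BJ)/def2-SVP raises the barrier, counted from the separated molecules, by 3.3 kcal/mol. The remaining two differ in the density functional and in the basis set. With the first of that pair, in electronic energy in the gas phase, the change from B3LYP-D3(BJ)/def2-SVP to ωB97X-D/6-311+G(d,p)//B3LYP-D3(BJ)/def2-SVP raises the barrier, counted from the separated molecules, by 4.7 kcal/mol. With the last, in electronic energy in the gas phase, the change from B3LYP-D3(BJ)/def2-SVP to ωB97X-D/def2-TZVP//B3LYP-D3(BJ)/def2-SVP raises the barrier, counted from the separated molecules, by 7.0 kcal/mol.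

Now the barriers themselves, in the same order of levels. On the geometries optimised at B3LYP-D3(BJ)/def2-SVP, the saddle point's and those of the minima on both sides, the barrier in electronic energy above the separated molecules in the gas phase comes to 15.5 kcal/mol at B3LYP-D3(BJ)/def2-SVP, 13.8 kcal/mol at B3LYP-D3(BJ)/6-31G(d), 18.8 kcal/mol at B3LYP-D3(BJ)/def2-TZVP, 20.2 kcal/mol at ωB97X-D/6-311+G(d,p) and 22.5 kcal/mol at ωB97X-D/def2-TZVP.

Now the reaction energies, from the two reactants to `CC(=O)[C@@H]1N=NC(C(C)C)=C1C`. At the geometry's own level the step has a reaction energy that comes to -47.1 kcal/mol between the separate, relaxed molecules of the two sides, in electronic energy at B3LYP-D3(BJ)/def2-SVP in the gas phase. The two single points that differ in the basis set alone give a reaction energy that comes to -49.5 kcal/mol between the separate, relaxed molecules of the two sides, in electronic energy at B3LYP-D3(BJ)/6-31G(d)//B3LYP-D3(BJ)/def2-SVP in the gas phase and a reaction energy that comes to -40.1 kcal/mol between the separate, relaxed molecules of the two sides, in electronic energy at B3LYP-D3(BJ)/def2-TZVP//B3LYP-D3(BJ)/def2-SVP in the gas phase. The remaining pair gives a reaction energy that comes to -49.6 kcal/mol between the separate, relaxed molecules of the two sides, in electronic energy at ωB97X-D/6-311+G(d,p)//B3LYP-D3(BJ)/def2-SVP in the gas phase and a reaction energy that comes to -47.0 kcal/mol between the separate, relaxed molecules of the two sides, in electronic energy at ωB97X-D/def2-TZVP//B3LYP-D3(BJ)/def2-SVP in the gas phase.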